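Which bonds have to be made and broken in `C[N+:4](C)([CH2:2][CH3:6])[CH-:1][c:8]1ccc(Br)cc1>>[CH2:6]=[CH2:2].C[N:4](C)[CH2:1][c:8]1ccc(Br)cc1`?

Start with the labels: H6-C1 is the new bond, and H6-C6 and C2-N4 are the two that break. As drawn, from left to right, this step is an alpha',beta elimination of a free ammonium ylide over five centres, the ylide carbon taking the beta hydrogen, giving an alkene and a tertiary amine.

Take the left side now. It is a single molecule, `[CH3:6][CH2:2][N+:4](C)(C)[CH-:1][c:8]1ccc(Br)cc1`, and its centre is N4, which bears a positive formal charge and four carbon partners: two methyl groups, the ethyl group made of C2 and C6, and C1. The carbon C1 bears the negative formal charge and one hydrogen. Its other partner is C8, a carbon of a benzene ring with a bromine at the position across the ring from C8. The hydrogen H6 is bonded to C6, the methyl end of the ethyl group, and C2 is the methylene end, the one bonded to N4.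

The right side has two neutral molecules. One of them, `[CH2:6]=[CH2:2]`, is ethene, made of C6 and C2, and C6-C2 rises to a double bond. The other, `C[N:4](C)[CH2:1][c:8]1ccc(Br)cc1`, is the amine: N4 has three carbon partners, the two methyl groups and C1, and carries no formal charge. C1 is now a methylene group between N4 and C8, and H6 is one of its two hydrogens.

Each reaction energy is taken between the separate, relaxed molecules of the two sides; all energies are electronic energies in the gas phase; the geometries come from B3LYP-D3(BJ)/def2-SVP and stay the same at both levels. This step's reaction energy is -33.7 kcal/mol at B3LYP/def2-SVP and -25.9 kcal/mol at B3LYP-D3(BJ)/def2-SVP: a shift of +7.8 kcal/mol. Among the 34 steps counted for this class, the median shift is +7.7 kcal/mol and eight of ten fall between +6.8 kcal/mol and +7.9 kcal/mol; this step is among those counted and lies inside that span. As to a further step of the class, the estimate of the reaction energy at B3LYP-D3(BJ)/def2-SVP is the value at B3LYP/def2-SVP plus 7.7 kcal/mol, give or take 0.9 kcal/mol (how far the span above reaches from its median); what the margin covers is the shift's spread among the counted steps, not the error of either level. This step by the rule: -33.7 kcal/mol plus 7.7 kcal/mol comes to -26.0 kcal/mol, where B3LYP-D3(BJ)/def2-SVP gives -25.9 kcal/mol; the difference, 0.1 kcal/mol, is inside the margin.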